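What happens to the atoms in this reaction, and what can I carry from its barrier to a further step of the same class?

Here is the step as drawn: `[CH:8]#[N+:7][NH-:2].CC(=O)N(C)[C:1](C)=[CH2:3]>>CC(=O)N(C)[C@:1]1(C)[CH:8]=[N:7][NH:2][CH2:3]1`. As drawn, from left to right, this step is a 1,3-dipolar cycloaddition of a nitrile imine to an alkene.

Start with what sits at the reacting atoms. In the nitrile imine, C8 carries one hydrogen and a triple bond to N7. N7 bears the formal positive charge and has N2 as its other neighbour. N2 bears the formal negative charge and one hydrogen. In the alkene, C3 is a methylene end, double-bonded to C1. C1 carries a methyl group and an amide nitrogen, and that nitrogen holds a methyl group and an acetyl group.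

Two bonds form: C8-C1 joins the carbon of the nitrile imine to the substituted alkene carbon, and N2-C3 joins its nitrogen end to the methylene end. C1-C3 drops to a single bond. C8-N7, triple in the reactant, is drawn double in the product. The product is a ring of five atoms, C1, C8, N7, N2 and C3, with no formal charge on N7 or N2. C1 now bears four different groups, and the product is drawn with one configuration there.

Every structure stays as optimised in the gas phase; a solvent model changes the energy alone; the barriers told here are electronic energies, all at B3LYP-D3(BJ)/def2-SVP; every barrier is taken from the separated molecules. For this step the calculation gives a barrier of 9.5 kcal/mol in the gas phase and of 11.5 kcal/mol in a conductor-like polarizable continuum model of acetonitrile, and the shift is +2.0 kcal/mol. In the class as counted, 217 steps, the median of the shifts is +2.2 kcal/mol, and +1.4 kcal/mol to +3.0 kcal/mol is the span of eight in ten; this step, itself counted, lies within that span. Turning to a further step of this class, add 2.2 kcal/mol to its barrier in the gas phase to estimate the one in the conductor-like model of acetonitrile, plus or minus 0.8 kcal/mol, the farthest that the span runs from its median; the margin is as wide as the shift scatters in the class and says nothing of a model's accuracy. Carried out on this step, the rule gives 9.5 kcal/mol plus 2.2 kcal/mol, that is 11.7 kcal/mol, beside 11.5 kcal/mol computed in the conductor-like model of acetonitrile, so that 0.2 kcal/mol lies between the two, inside the margin; the barrier in the gas phase, left as it is, lies 2.0 kcal/mol from the value computed in the conductor-like model of acetonitrile.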